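`[CH2:3]=[S+:8][O-:7].C[C:4](C)=[CH:9]C(F)F>>C[C:4]1(C)[CH2:3][S:8][O:7][C@@H:9]1C(F)F` and `[CH2:3]=[S+:8][O-:7].C[C:4](C)=[CH:9]C=O>>C[C:4]1(C)[CH2:3][S:8][O:7][C@@H:9]1C=O`.

The pair shown is made of two reactions of a single class: each time, from left to right as drawn, a 1,3-dipolar cycloaddition of a sulfine (a thiocarbonyl oxide) to an alkene.

The difluoromethyl member and the formyl member start from the same sulfine on the left-hand side: a methylene carbon, C3, double-bonded to S8, with O7 on S8, drawn with a positive charge on S8 and a negative charge on O7. Beside it stands an alkene with a C4-C9 double bond, in which C4 carries two methyl groups and C9 carries one hydrogen and the group that varies. On the right-hand side of each member stands a single neutral molecule, a five-membered ring of C3, C4, C9, O7 and S8. Two bonds are new there: C3-C4 forms and O7-C9 forms. C3-S8 drops to a single bond, and C4-C9 drops to a single bond. The one group changed is the one on C9: a difluoromethyl group in the difluoromethyl member, a formyl group in the formyl member. On the left-hand side it sits directly on C9, an alkene carbon. On the right-hand side it sits on that same atom, now a ring carbon bonded to O7 and C4, and C9 is an atom whose bonds change.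

A difference of 1.0 kcal/mol or less is too close to call; above that, the lower reaction energy is the more negative or less positive one; gas phase and electronic energy are common to the four reaction energies; both reaction energies are defined alike: the difference between the separate, relaxed molecules of the two sides, with the left-hand side subtracted; at neither level is a structure relaxed again: reactants and products stand as optimised at B3LYP-D3(BJ)/def2-SVP.

At B3LYP/def2-SVP the difluoromethyl member shows a reaction energy of -37.2 kcal/mol, the formyl member one of -29.8 kcal/mol; the two differ by 7.4 kcal/mol, with the difluoromethyl member the lower.

The difluoromethyl member's reaction energy at B3LYP-D3(BJ)/def2-SVP amounts to -45.7 kcal/mol, the formyl member's to -38.2 kcal/mol; the difluoromethyl member's reaction energy is the lower of the two, by 7.5 kcal/mol.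

The difference, the formyl member's reaction energy less the difluoromethyl member's, is itself a reaction energy: that of a formal exchange, the formyl member's reaction run forwards and the difluoromethyl member's run backwards.

On going from B3LYP/def2-SVP to B3LYP-D3(BJ)/def2-SVP the reaction energy of the difluoromethyl member shifts by -8.5 kcal/mol, the one of the formyl member by -8.4 kcal/mol; the difference reads +7.4 kcal/mol at B3LYP/def2-SVP and +7.5 kcal/mol at B3LYP-D3(BJ)/def2-SVP and so changes by 0.1 kcal/mol.

For 495 counted pairs from 378 reactions of the class, one reaction energy shifts by 9.3 kcal/mol and a pair's difference by 0.5 kcal/mol (median sizes); in eight pairs out of ten the difference changes by 1.2 kcal/mol at most; for the 386 pairs that can be ranked at B3LYP/def2-SVP, the ranking at B3LYP-D3(BJ)/def2-SVP is the same in 357, reversed in none and too close to call in 29; the pairs counted for the class include this pair.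

Given a further pair from this class, the difference at B3LYP-D3(BJ)/def2-SVP can be put equal to the one at B3LYP/def2-SVP, a rule that is off by 1.2 kcal/mol or less eight times out of ten; in 357 of the 386 ranked pairs the lower member stays the same; for a single reaction energy the median shift is 9.3 kcal/mol: at least twice a difference's 0.5 kcal/mol; what is measured is the change of level, not the error of either level.

The rule, applied to this pair, misses by 0.1 kcal/mol, within the 1.2 kcal/mol allowed; the ranking is the same both times: the difluoromethyl member lies lower at B3LYP/def2-SVP and at B3LYP-D3(BJ)/def2-SVP.

How often such an estimate holds was counted on some computed cases of the class; for further cases it may hold less often.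

A basis as small as def2-SVP describes oxidised sulfur poorly. B3LYP-D3(BJ)/def2-SVP puts the reaction energies too low: on the same geometries ωB97M-V/def2-TZVP gives -35.6 kcal/mol for the difluoromethyl member and -31.2 kcal/mol for the formyl member.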